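`C1CC1[C:5]#[N+:7][O-:8].O=C/[CH:9]=[CH:6]/c1ccco1`

The ring in which the bonds change holds five atoms: C5, N7, O8, C9 and C6. The nitrile oxide brings C5, N7 and O8 into this ring, and the alkene brings C6 and C9. The step as drawn is `C1CC1[C:5]#[N+:7][O-:8].O=C/[CH:9]=[CH:6]/c1ccco1>>O=C[C@H:9]1[O:8][N:7]=[C:5](C2CC2)[C@@H:6]1c1ccco1`.

The step drawn here, read from left to right, is a 1,3-dipolar cycloaddition of a nitrile oxide to an alkene.

In the nitrile oxide, C5 carries the cyclopropyl ring and is drawn with a triple bond to N7, which bears a positive formal charge; O8, bonded to N7, bears a negative one. In the alkene, C6 and C9 are joined by a double bond. C6 carries the furan ring, attached through a ring carbon next to the ring oxygen, and C9 carries the formyl group. Two bonds form, C5-C6 and O8-C9. C6-C9 drops to a single bond, and C5-N7 is drawn double on the right-hand side, where N7 stays bonded to O8 inside the new ring. C6 and C9 are stereocentres in the product as drawn. The transition state has the s-cis shape: the non-reacting carbonyl group on C9 has its oxygen on the same side of its bond to C9 as the double bond C6-C9.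

As for conventions, the setting, unless another is named: electronic energy, B3LYP-D3(BJ)/def2-SVP, the gas phase; a barrier is measured from the complex of the two partners. Throughout, bond orders are Wiberg bond orders in the IAO basis and charges are IAO charges.

The pairs to watch along the path are C5 with C6 and O8 with C9. In the calculation, the point at 1% of the stretch of the path in which the bonds change has an electronic energy at B3LYP-D3(BJ)/def2-SVP in the gas phase of 7.3 kcal/mol above the complex of the two partners, with 2.51 Å for C5-C6 (bond order 0.06), 2.59 Å for O8-C9 (0.04).

How high does the path climb? The calculation puts the climb at a 15.3 kcal/mol barrier above the complex of the two partners, in electronic energy at B3LYP-D3(BJ)/def2-SVP in the gas phase. Beside that figure stands a 16.7 kcal/mol barrier above the complex of the two partners, in electronic energy at ωB97M-V/def2-TZVP//B3LYP-D3(BJ)/def2-SVP in the gas phase.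

Where on the path does the transition state lie? 37% of the stretch of the path in which the bonds change lies before the transition state. At the transition state the two forming bonds stand, on average, at 32% of their change in bond order; under 40% counts as early and over 60% as late, so it is early; the per cent of the stretch measures something else, the place on the way.

Do C5-C6 and O8-C9 change together, or one after the other? Along the path C5-C6 changes before O8-C9. In figures, C5-C6 reaches half of its change at 44% of the stretch of the path in which the bonds change, and O8-C9 reaches half of its change at 60% of that stretch. Along the path the bonds change in one stage.

Return now to C5-C6 and O8-C9. On the computed path, the point at 74% of the stretch of the path in which the bonds change has an electronic energy at B3LYP-D3(BJ)/def2-SVP in the gas phase of 0.8 kcal/mol below the complex of the two partners, with 1.62 Å for C5-C6 (bond order 0.85), 1.93 Å for O8-C9 (0.61). The point at 74% of that stretch is not the path's end: its energy stands 23.0 kcal/mol above the minimum at the product end of the path. The step closes with a reaction energy of -23.8 kcal/mol between the minima at the two ends of the path, in electronic energy at B3LYP-D3(BJ)/def2-SVP in the gas phase. B3LYP-D3(BJ)/def2-SVP puts this step's reaction energy too high: on the same geometries ωB97M-V/def2-TZVP gives -36.4 kcal/mol.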